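`C1COC([S@@+:8]([CH2-:9])[CH2:5][CH3:7])O1`

Take H7-C9, H7-C7 and C5-S8: these are the bonds you have to make and break in `C1COC([S@@+:8]([CH2-:9])[CH2:5][CH3:7])O1>>C1COC([S:8][CH3:9])O1.[CH2:5]=[CH2:7]`. As drawn, from left to right, this step is an alpha',beta elimination of a free sulfonium ylide over five centres, the ylide carbon taking the beta hydrogen, giving an alkene and a sulfide. What do you have in the reactant? S8 carries the formal positive charge, and C9, a methylene carbon on S8, carries the formal negative charge. C5 is the carbon of an ethyl group attached to S8, and C7 is the methyl end of that group, bearing H7. The third group on S8 is a five-membered ring of two oxygens and three carbons, joined through the carbon between the oxygens. What changes? H7-C7 breaks, H7-C9 forms, C5-S8 breaks, and C7-C5 rises to a double bond. C9 is now a methyl group on a neutral S8, and C5 and C7 leave as ethene. The geometries come from B3LYP-D3(BJ)/def2-SVP; the barriers, electronic energies in the gas phase, count from the reactant at its lowest located minimum. 20.1 kcal/mol at M06-2X/def2-TZVP, 20.8 kcal/mol at ωB97M-V/def2-TZVP: this step's barrier moves by +0.7 kcal/mol between the two. Computed alike, 62 steps of its class show a median move of +1.0 kcal/mol; eight of ten are found in the span from +0.7 kcal/mol to +1.2 kcal/mol: this step lies at the lower edge of that span. The class's median added to the barrier at M06-2X/def2-TZVP estimates the barrier at ωB97M-V/def2-TZVP for a next step computed alike, 0.3 kcal/mol being the allowance: among the steps counted the allowance covered eight of ten or more. Left as they are, this step's two barriers are 0.7 kcal/mol apart; once the median is added the distance is 0.3 kcal/mol (the sum: 21.1 kcal/mol): within the allowance. This step is one of the 62 steps counted.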